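A: The forecaster's first thought on `C(F)(F)(c1cccc(c1)/[CH:7]=[CH:1]/C(=O)c1ccc[nH]1)F.[CH:4]1[CH:2]=[CH:6]C[CH:5]=1.c1c(C(F)(F)F)cc(cc1C(F)(F)F)NC(NC1CCCCC1)=S>>[CH:4]1[C@H:5]2C[C@@H:6]([CH:2]=1)[C@@H:7]([C@H:1]2C(c1ccc[nH]1)=O)c1cc(C(F)(F)F)ccc1.FC(F)(F)c1cc(NC(=S)NC2CCCCC2)cc(C(F)(F)F)c1` was that the thiourea should stay a spectator.

B: What does the drawing itself give us?

A: Two bonds form, C7-C6 and C1-C5. C1 bears the carbonyl group, and C7 bears the aryl ring with its trifluoromethyl group. In the product, C2-C4 is the double bond of the new ring, and the C1-C7, C6-C2 and C4-C5 double bonds have become single. The thiourea is drawn unchanged on both sides.

B: And what did the forecaster have to work with?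

A: The forecaster saw the structures, the changing bonds, the method and the questions, and no number. This is a Diels-Alder reaction of an unsaturated carbonyl compound with a thiourea beside it.

B: What job was the spectator given?

A: The forecaster reasoned that the thiourea would bind the carbonyl oxygen and polarise the alkene further.

B: Which alkene carbon did that single out?

A: The forecaster judged C7 to be the electrophilic end because the carbonyl group would draw charge from the alkene. Density from the diene should flow to C7, so C7-C6 should be the tighter of the two new bonds. Thiourea binding should widen the gap to C1-C5.

B: What about the aryl group on C7?

A: The forecaster thought it would partly oppose this through lost conjugation, but that it could also stabilise charge at C7. The forecaster concluded that the two lengths would differ clearly.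

B: And the barrier?

A: The forecaster reasoned that the pyrrole ring would slightly weaken the ketone's activating power. The aryl group should cost conjugation too. Thiourea binding was thought to offset part of that penalty. The forecaster assumed that favourable contacts between the partners would count in the reference. Distortion and lost conjugation should then make up most of the barrier.

B: Now the calculation.

A: Energies and geometries were computed with OrbMol v2, a neural network potential. The potential approximates ωB97M-V/def2-TZVPD. A small network trained on related steps at the potential's target DFT level corrected both geometries and energies. Numbers mean gas-phase electronic energy, measured from the minimum on the reactant side; in that minimum the molecules form one complex.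

B: How high is the climb?

A: The computation shows a 16.9 kcal/mol barrier. The blind guess of 16.0 kcal/mol for the barrier came out 0.9 kcal/mol too low. Just one starting conformer and arrangement of the partners was followed.

B: And the step as a whole?

A: For that there is a -23.3 kcal/mol reaction energy from one end of the path to the other, the products lying together as one complex.

B: What do the bonds look like at the transition state?

A: Bond orders are Wiberg's, by GFN2-xTB. The two new contacts show a C7-C6 bond order of 0.38 in the transition state and a C1-C5 bond order of 0.24. The alkene bond has a C1-C7 bond order of 1.40. The diene carbons show a C6-C2 bond order of 1.42, a C2-C4 bond order of 1.40 and a C4-C5 bond order of 1.50.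

B: What are the new bonds on the product side?

A: There the optimised structure has C7-C6 measuring 1.56 Å in the path's last minimum and a C1-C5 distance of 1.57 Å in the path's last minimum.

B: And the C7-C6 distance at the saddle point?

A: The computed geometry has a C7-C6 distance of 2.09 Å in the transition structure. The guess of 2.08 Å for C7-C6 lay 0.01 Å too short.

B: And C1-C5?

A: The same geometry has C1-C5 of length 2.34 Å in the transition state. The forecast of 2.70 Å for C1-C5 turned out 0.36 Å too long. Not drawn is a hydrogen bond at all three points, from a hydrogen on nitrogen of the aryl cyclohexyl thiourea to a carbonyl oxygen. The drawing leaves out a hydrogen bond from another hydrogen on nitrogen of the aryl cyclohexyl thiourea to a carbonyl oxygen, present at all three points. The carbonyl group on the alkene lies under the diene (endo), and the other approach is not told here.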